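Two bonds have to be made in `C[C:8]#[N+:7][CH2-:9].COC[C:6]#[N:4]>>COC[C:6]1=[N:4][CH2:9][N:7]=[C:8]1C`: C8-C6 joins the methyl-bearing carbon of `[CH2-:9][N+:7]#[C:8]C` to the nitrile carbon of `COC[C:6]#[N:4]`, and C9-N4 joins its methylene carbon to the nitrile nitrogen. Nothing breaks outright as drawn, though C6-N4 and N7-C8, triple bonds in the reactants, are double bonds in the product. The new ring of `COC[C:6]1=[N:4][CH2:9][N:7]=[C:8]1C` holds five atoms, C6, N4, C9, N7 and C8, with the methyl group on C8 and the methoxymethyl group on C6. As drawn, from left to right, this step is a 1,3-dipolar cycloaddition of a nitrile ylide to a nitrile.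

The saddle point of this step and the minima on both sides were optimised at B3LYP-D3(BJ)/def2-SVP. Every other level in this account is a single point on those geometries. What does going from the geometry's own level to each of the others do to the barrier? How high is the barrier at each level? And what reaction energy does each level give? The level is B3LYP-D3(BJ)/def2-SVP in the gas phase and the energies are given in electronic energy, unless something else is named; a barrier is counted from the separated molecules.

Two of the single-point levels share a functional and differ in basis set, and they come in turn. In electronic energy in the gas phase, the change from B3LYP-D3(BJ)/def2-SVP to M06-2X/6-311+G(d,p)//B3LYP-D3(BJ)/def2-SVP raises the barrier, counted from the separated molecules, by 2.4 kcal/mol. In electronic energy in the gas phase, the change from B3LYP-D3(BJ)/def2-SVP to M06-2X/def2-TZVP//B3LYP-D3(BJ)/def2-SVP raises the barrier, counted from the separated molecules, by 3.5 kcal/mol. The next level has its functional to itself. In electronic energy in the gas phase, the change from B3LYP-D3(BJ)/def2-SVP to ωB97M-V/def2-TZVP//B3LYP-D3(BJ)/def2-SVP raises the barrier, counted from the separated molecules, by 2.9 kcal/mol. The remaining two levels again share a functional and differ in basis set. In electronic energy in the gas phase, the change from B3LYP-D3(BJ)/def2-SVP to ωB97X-D/def2-SVP//B3LYP-D3(BJ)/def2-SVP raises the barrier, counted from the separated molecules, by 2.0 kcal/mol. In electronic energy in the gas phase, the change from B3LYP-D3(BJ)/def2-SVP to ωB97X-D/def2-TZVP//B3LYP-D3(BJ)/def2-SVP raises the barrier, counted from the separated molecules, by 4.1 kcal/mol.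

What, then, are the barriers themselves, taken in the same order? With the saddle point and the minima on both sides kept as optimised at B3LYP-D3(BJ)/def2-SVP, the barrier in electronic energy above the separated molecules in the gas phase comes to 2.2 kcal/mol at B3LYP-D3(BJ)/def2-SVP, 4.6 kcal/mol at M06-2X/6-311+G(d,p), 5.7 kcal/mol at M06-2X/def2-TZVP, 5.1 kcal/mol at ωB97M-V/def2-TZVP, 4.2 kcal/mol at ωB97X-D/def2-SVP and 6.3 kcal/mol at ωB97X-D/def2-TZVP.

Now the reaction energies, level by level in the same order. In the calculation, the geometry's own level yields a reaction energy of -64.9 kcal/mol in electronic energy between the separate, relaxed molecules of the two sides at B3LYP-D3(BJ)/def2-SVP in the gas phase. The two levels with a shared functional yield a reaction energy of -65.5 kcal/mol in electronic energy between the separate, relaxed molecules of the two sides at M06-2X/6-311+G(d,p)//B3LYP-D3(BJ)/def2-SVP in the gas phase and a reaction energy of -63.7 kcal/mol in electronic energy between the separate, relaxed molecules of the two sides at M06-2X/def2-TZVP//B3LYP-D3(BJ)/def2-SVP in the gas phase. The level with its functional to itself yields a reaction energy of -67.7 kcal/mol in electronic energy between the separate, relaxed molecules of the two sides at ωB97M-V/def2-TZVP//B3LYP-D3(BJ)/def2-SVP in the gas phase. The remaining pair yields a reaction energy of -72.5 kcal/mol in electronic energy between the separate, relaxed molecules of the two sides at ωB97X-D/def2-SVP//B3LYP-D3(BJ)/def2-SVP in the gas phase and a reaction energy of -66.9 kcal/mol in electronic energy between the separate, relaxed molecules of the two sides at ωB97X-D/def2-TZVP//B3LYP-D3(BJ)/def2-SVP in the gas phase.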